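Start at the reactant end of the path, before any bond has started to change. The whole step, as drawn, is `C[BH-:1](C)/[O+:4]=[CH:7]/Cc1cccc(F)c1>>C[B:1](C)[O:4][CH2:7]Cc1cccc(F)c1`. As drawn, from left to right, this step is a hydride shift from boron to carbon in the Lewis adduct of a borane and a carbonyl compound.

Take the left-hand structure atom by atom. B1 carries four bonds: two to methyl groups, one to the hydrogen H1 and one to the oxygen O4. B1 bears a formal negative charge, and O4 bears the matching formal positive charge. O4 is joined to C7 by a double bond. C7 carries a hydrogen of its own and a methylene group, and that methylene group links it to a benzene ring with a fluorine at the meta position. The fluorine therefore stands on the ring, away from the reacting atoms, and the ring is attached to C7 through that one methylene carbon. The groups at the reacting centre are few: two methyl groups on boron, and on carbon a hydrogen and the methylene group.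

Now the right-hand structure. The former H1 stands on C7, which carries two hydrogens, the methylene group and O4. B1 has three bonds: two to its methyl groups and one to O4. O4 has two single bonds, one to B1 and one to C7, and the product is a neutral molecule in which the oxygen of an alkoxy group is bound to a dimethylboron centre. Neither B1 nor O4 bears a formal charge on this side.

Reading across the arrow gives the list of changes. H1-C7 forms as a new bond. B1-H1 breaks. C7-O4 drops to a single bond. B1-O4 is drawn as a single bond on both sides. The bonds to the methyl groups, the methylene group and the fluorinated ring stay as drawn. B1 and C7 are both bonded to O4 in the left-hand structure and in the right-hand one, so the hydrogen moves between two atoms that share a neighbour.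

Energies are electronic, at B3LYP-D3(BJ)/def2-SVP in the gas phase, counted from the minimum at the reactant end of the path; how far a bond has come means the share made of its change in Wiberg bond order between the path's two ends. The step has a barrier of 10.7 kcal/mol and a reaction energy of -49.1 kcal/mol. The saddle point has H1-C7 at 1.92 Å (bond order 0.10) and B1-H1 at 1.25 Å (bond order 0.80). At the saddle point the two forming and breaking bonds have come 13% of their way on the mean; its class, 180 steps computed alike, has a median of 11%, with eight of ten from 4% to 14%: this step lies at the upper edge of that span, within a point of its end. Up to a reaction energy of -37.6 kcal/mol, their median, these steps make up the more downhill half, with saddle points at a median of 12%; the other half at 9%: 3 points apart, the more downhill half the further along, but step by step the tie is weak (a correlation of -0.23 between reaction energy and progress; short of -0.50): in this class the two halves do not part clearly; this step is of the more downhill half. Beside two other classes computed alike, from the most downhill on, each with its median reaction energy and the median of how far the bonds have come at its saddle points: this step's class, 180 steps: -37.6 kcal/mol, 11%; a [2+2] cycloaddition of a ketene with an alkene to a cyclobutanone, 53 steps: -28.4 kcal/mol, 41%; a loss of carbon monoxide from a pyrrole-2,3-dione to an imidoylketene, 182 steps: +37.8 kcal/mol, 74%. Eight of ten or more of the steps of this step's class keep within 7 points of its median; allow for as much on a next step of the class. At the more reliable ωB97M-V/def2-TZVP the median reaction energy for the loss of carbon monoxide from a pyrrole-2,3-dione to an imidoylketene would be about +29 kcal/mol in place of +37.8 kcal/mol.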